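`C[C:5](C)([CH2:9]C(F)F)[N+:7](C)(C)[O-:1]`

The bonds to ask about are H9-O1, H9-C9 and C5-N7, in the reaction drawn as `C[C:5](C)([CH2:9]C(F)F)[N+:7](C)(C)[O-:1]>>C[C:5](C)=[CH:9]C(F)F.C[N:7](C)[OH:1]`.

The step drawn here, read from left to right, is a Cope elimination.

What is the molecule on the left? It is `C[C:5](C)([CH2:9]C(F)F)[N+:7](C)(C)[O-:1]`, an amine oxide, and it stands alone on its side. N7 carries a formal positive charge and O1 a formal negative charge. Two methyl groups sit on N7, and two others sit on C5, a carbon that bears no hydrogen.

What is at the neighbouring carbon? C9 is bonded to C5 and carries two hydrogens, one of them H9, and a difluoromethyl group. H9 and O1 are drawn on different atoms, with C9, C5 and N7 as the chain between them.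

What stands on the right? Two separate molecules, both neutral. One is `C[C:5](C)=[CH:9]C(F)F`, an alkene whose double bond joins C5 and C9. The other is `C[N:7](C)[OH:1]`, a hydroxylamine in which O1 carries the former H9.

Which bonds are new, and which are gone? H9-O1 is the one new bond, and it closes the hydroxyl group. H9-C9 is lost. C5-N7 breaks, and with it the link between the carbon chain and N7 is gone. C9-C5 rises to a double bond. The formal charges on N7 and O1 are gone as well.

Everything here is at B3LYP-D3(BJ)/def2-SVP in the gas phase, the geometries and harmonic frequencies too; a reaction energy here is the product side's energy less the reactant side's, taken between the separate, relaxed molecules of the two sides; in this class one molecule becomes two; 298.15 K, every species an ideal gas at 1 atm; the entropy term means minus the temperature times the entropy of the product side less that of the reactant side, so lost entropy shows as a plus.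

This step has an electronic reaction energy of 5.8 kcal/mol; in free energy it stands at -12.2 kcal/mol: a correction of -18.0 kcal/mol.

-15.2 kcal/mol is the entropy term by itself: splitting one molecule into two trades vibration for translation and rotation; the rest of the correction, -2.8 kcal/mol, is zero-point energy and thermal enthalpy.

Over 8,900 computed steps of every class in which one molecule becomes two (up to 27 non-hydrogen atoms), the median correction is -15.2 kcal/mol, four in five from -17.1 kcal/mol to -13.4 kcal/mol; where no class is known, the rule by the count of molecules serves: take 15.2 kcal/mol off the electronic reaction energy and keep a margin of 1.9 kcal/mol. The margin is too narrow for some kinds of splitting, though, which take off about 18 kcal/mol.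

In this one class 86 steps are counted: median correction -17.2 kcal/mol, four fifths of them between -18.5 kcal/mol and -16.3 kcal/mol; the step told here stands inside that range.

For a further step of the class: take 17.2 kcal/mol off its electronic reaction energy to obtain the one in free energy; margin 1.3 kcal/mol, and at least four in five of the counted corrections lie that near the median; what the margin covers is the correction's spread, not the error of a reaction energy.

Worked on this step, the rule by the count of molecules gives -9.4 kcal/mol; the calculation has -12.2 kcal/mol; the two lie 2.8 kcal/mol apart, outside the count's margin of 1.9 kcal/mol.

By the class's median, 5.8 kcal/mol less 17.2 kcal/mol, the estimate for this step is -11.4 kcal/mol: a gap of 0.8 kcal/mol to the computed -12.2 kcal/mol, inside the class's margin of 1.3 kcal/mol; of the two the class's rule lands nearer.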